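`c1cc([C@H:9]2[CH:1]=[CH:8][O:6]2)ccn1`

Which of the bonds among O6, C9, C1 and C8 have to be made and which have to be broken in `c1cc([C@H:9]2[CH:1]=[CH:8][O:6]2)ccn1>>c1cc(/[CH:9]=[CH:1]/[CH:8]=[O:6])ccn1`? As drawn, from left to right, this step is a four-electron ring opening of a 2H-oxete.

What changes between these atoms? One bond breaks: O6-C9. No new connection between two atoms forms. O6-C8 rises to a double bond, C1-C9 rises to a double bond, and C8-C1 drops to a single bond.

What is the reactant? It is a ring of four atoms: O6 is bonded to C9, C9 to C1, C1 to C8, and C8 back to O6. C1 and C8 are joined by the ring's double bond, and C9 is its one saturated carbon.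

What sits at the reacting atoms? C9 bears one hydrogen and a pyridine ring, attached through the ring carbon opposite the pyridine nitrogen. With O6 and C1 as its remaining neighbours, C9 holds four different substituents, and the reactant is drawn with one configuration at this stereocentre. C1 and C8 each bear one hydrogen. O6 bears nothing beyond its two ring bonds. No bond of the pyridine ring stands among those that change.

What is new in the product? The four-membered ring is gone, and an open chain stands in its place. It ends in an aldehyde group, with O6 bonded to C8 alone, and its C1-C9 double bond, drawn trans, carries the pyridine ring at C9.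

Electronic energies in the gas phase, barriers from the reactant at its lowest located minimum; both levels on geometries from B3LYP-D3(BJ)/def2-SVP. From B3LYP-D3(BJ)/def2-SVP to B3LYP-D3(BJ)/def2-TZVP this step's barrier goes from 18.9 kcal/mol to 16.7 kcal/mol: by -2.2 kcal/mol. Eight of ten of the 206 steps of its class computed alike show a move between -2.4 kcal/mol and -1.3 kcal/mol, with a median of -1.8 kcal/mol: this step lies inside that span. Add the class's median to a barrier at B3LYP-D3(BJ)/def2-SVP: in eight of ten or more of these steps the sum lay within 0.6 kcal/mol of the barrier at B3LYP-D3(BJ)/def2-TZVP; on a next step of the class allow for as much. Tried on this step: 17.1 kcal/mol expected, 16.7 kcal/mol found at B3LYP-D3(BJ)/def2-TZVP: off by 0.4 kcal/mol, inside the allowance.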